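As drawn in `C[C:7](=[CH2:2])[C:4](c1ccccc1)=[N+:5]=[N-:8]>>C[C:7]1=[C:4](c2ccccc2)[N:5]=[N:8][CH2:2]1`, a phenyl ring sits on C4, the carbon that carries the diazo unit, and a methyl group sits on the neighbouring C7. The step drawn here, read from left to right, is a 1,5-electrocyclisation of a vinyldiazo compound to a 3H-pyrazole. The left-hand molecule is an open chain of five atoms, C2, C7, C4, N5 and N8, with a formal positive charge on N5 and a formal negative charge on N8. C2 is a methylene end bearing two hydrogens, and N8 is a terminal nitrogen bearing no substituent. The right-hand molecule is a five-membered ring with two adjacent nitrogens in it. C2-N8 is the new bond on the product side, and it joins the two ends of the chain. No connection between labelled atoms is gone on the product side. C2-C7 drops to a single bond, which leaves C2 the saturated carbon of the ring. C7-C4 rises to a double bond. The carbon-nitrogen bond at C4, drawn double on the left, is drawn single on the right. N5 and N8 carry no formal charge on the right.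

A single level serves throughout, B3LYP-D3(BJ)/def2-SVP in the gas phase, for geometries and harmonic frequencies too; in this class one molecule becomes another; for both reaction energies the reactant side's energy is taken off the product side's: a difference between the reactant and the product, each at its lowest located minimum; each species counts as an ideal gas at 1 atm, 298.15 K. A correction of +1.9 kcal/mol leads from this step's reaction energy of -10.7 kcal/mol in electronic energy to -8.8 kcal/mol in free energy. By itself the entropy term is +1.3 kcal/mol: no molecule is gained or lost, so little free motion is traded for vibration or back; the remaining +0.6 kcal/mol of the correction comes from zero-point energy and thermal enthalpy. For the 14,077 computed steps of whatever class in which one molecule becomes another, the largest with 26 non-hydrogen atoms, the corrections centre on a median of 0.0 kcal/mol, with four in five between -1.7 kcal/mol and +2.8 kcal/mol; for a step whose class is not counted, that gives: the electronic reaction energy as it stands, margin 2.8 kcal/mol. For the 97 steps counted in this class alone the correction has a median of +1.8 kcal/mol and spans +1.0 kcal/mol to +2.4 kcal/mol in four cases of five; this step's own correction lies inside that range. The reaction energy in free energy of a further step of this class is estimated by its electronic reaction energy plus 1.8 kcal/mol, the margin being 0.8 kcal/mol, that range's farthest reach from its median; neither margin says how accurate a reaction energy is at this level: each measures the spread of the correction. On this step the coarser rule adds nothing: -10.7 kcal/mol against -8.8 kcal/mol computed, 1.9 kcal/mol apart, inside the coarser rule's margin of 2.8 kcal/mol. With the class known, -10.7 kcal/mol plus 1.8 kcal/mol comes to -8.9 kcal/mol, which leaves 0.1 kcal/mol to the computed -8.8 kcal/mol, inside the class's margin of 0.8 kcal/mol; of the two the class's rule lands nearer.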